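I start with what is drawn. The reactant is `C[C:8](=[N:3]\N)/[C:1](N)=[CH:6]/N`. C8 carries a methyl group and is doubly bonded to N3. N3 carries an amino group. C1 sits next to C8 and has an amino group of its own. C1 is doubly bonded to C6, and C6 bears one hydrogen and another amino group. The chain of reacting atoms runs N3, C8, C1, C6. The product is `C[C:8]1=[C:1](N)[CH:6](N)[N:3]1N`.

Now the bonds. C6-N3 forms, so the four atoms become a ring of four. C1-C6 drops to a single bond. C1-C8 rises to a double bond. C8-N3 drops to a single bond. Four bonds change. The two ends of the chain join.

What would one expect from the structures alone? The forecaster reasoned that the closure trades an open delocalized chain for a small ring. It thought the three amino groups would stabilize the open chain further, and it expected that this help would be lost on closure. The forecaster assumed that no charge separation could help the transition state. The barrier was therefore expected to be high. The forecaster argued that the new bond could form only once the two ends are already close and pyramidal, so it expected a late transition state. It expected no intermediate, so the path should run in one stage.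

I need conventions now. For the energies, the level is B3LYP-D3(BJ)/def2-SVP in the gas phase and the energies are given in electronic energy, unless something else is named; a barrier is counted from the minimum at the reactant end of the path. For the bonds, the bond orders are of Wiberg's kind, in the IAO basis and the charges are IAO charges.

I walk the path from the reactant end. I look at the gap between the two chain ends: at 1% of the stretch of the path in which the bonds change the electronic energy at B3LYP-D3(BJ)/def2-SVP in the gas phase is 14.7 kcal/mol above the minimum at the reactant end of the path, with C6-N3 at 2.48 Å (bond order 0.11).

Where is the top? The calculation puts it so: the transition state comes at 61% of the stretch of the path in which the bonds change. There the calculation gives a barrier of 34.8 kcal/mol in electronic energy above the minimum at the reactant end of the path at B3LYP-D3(BJ)/def2-SVP in the gas phase. On the same geometry it gives a barrier of 34.4 kcal/mol in electronic energy above the minimum at the reactant end of the path at ωB97M-V/def2-TZVP//B3LYP-D3(BJ)/def2-SVP in the gas phase. On the height: the blind forecast of 44.0 kcal/mol for the barrier in electronic energy above the minimum at the reactant end of the path at B3LYP-D3(BJ)/def2-SVP in the gas phase came out 9.2 kcal/mol too high.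

How far along is the new bond at that place? By the calculation, C6-N3 is half changed at 59% of the stretch of the path in which the bonds change. On the position: the blind forecast that the transition state would be late does not hold: judged by how far the bond changes have come, the transition state is central.

Next I look at the far end of the path, where the ring should be closed. By the calculation, at 98% of the stretch of the path in which the bonds change the electronic energy at B3LYP-D3(BJ)/def2-SVP in the gas phase is 25.6 kcal/mol above the minimum at the reactant end of the path, with C6-N3 at 1.57 Å (bond order 0.86).

One question is left. Does the path pause anywhere between the two ends? On that: the blind forecast that the path would run in one stage holds: along the path the bonds change in one stage.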